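`Cc1ccc2c(c1)[C@@]1(C(=O)N2)N(C)CC[C@]12CCC[C:3]2=[O:4].[FeH2:7]<-1<-2(<-[C-]#[O+])<-[NH:8](CC[P:2]1(C)C)CC[P:5]2(C)C`

Two hydrides, H7a and H7b, sit next to the metal, and the nitrogen N8 beside them carries a hydrogen of its own, H8. Here is the step: `Cc1ccc2c(c1)[C@@]1(C(=O)N2)N(C)CC[C@]12CCC[C:3]2=[O:4].[FeH2:7]<-1<-2(<-[C-]#[O+])<-[NH:8](CC[P:2]1(C)C)CC[P:5]2(C)C>>Cc1ccc2c(c1)[C@@]1(C(=O)N2)N(C)CC[C@]12CCC[C@@H:3]2[O-:4].[FeH+:7]<-1<-2(<-[C-]#[O+])<-[P:2](C)(C)CC[NH:8]1CC[P:5]2(C)C`. At the start Fe7 bears carbon monoxide and an amine pincer with two dimethylphosphino arms. Ethylene links tie N8 to P2 and to P5, closing chelate rings on Fe7. What happens here is the shift of a hydride from a pincer complex of iron to a carbonyl group, as far as the ion pair. The organic partner is a ketone: C3 and O4 make up the carbonyl, on a cyclopentanone ring joined to a pyrrolidine ring, which carries a methyl on its nitrogen and shares one carbon with a methyl-substituted oxindole. A neural network potential named OrbMol v2 gave energies and geometries. As the drawing has it, C3-H7b forms, and Fe7-H7b breaks. H7a stays on Fe7 from one side of the drawing to the other. This is a single step of the cycle, from a complex treated as already formed.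

The drawing leaves several matters open. Do the partners meet before anything happens? How far has H7b travelled between Fe7 and C3 at the top? Does O4 reach toward H8 on the way? And at the finish, does H7b let go of the iron entirely, does H8 stay on N8, and do the ions part?

Take the three points in turn, beginning with the outset. At the start the two drawn molecules make up a single complex. Bond lengths at the start and the end are left out, as too few were checked.

The climb comes next. C3-H7b comes to 1.59 Å at the top, and at the top Fe7-H7b is 1.66 Å. O4···H8 stands at 1.98 Å at the top, and N8-H8 is 1.03 Å at the top. At the top O4-C3 is 1.25 Å, and Fe7-H7a is 1.55 Å at the top. Fe7-N8 stands at 2.08 Å at the top, and at the top Fe7-P2 measures 2.22 Å. At the top Fe7-P5 measures 2.17 Å.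

Then the finish. The drawing gives an alkoxide, with C3 bearing O4 and the former H7b, and an iron cation. At the end H7b still bridges to Fe7, a contact that is not drawn. At the end H8 is still on N8 and holds O4, and the two ions lie together as a pair.

Then the energies. OrbMol v2 imitates ωB97M-V/def2-TZVPD; a small network taught at this level on similar steps corrected its electronic energies. The complex was taken as a singlet throughout. Barriers count from the first minimum, as gas-phase electronic energy. The climb takes a barrier of 10.3 kcal/mol. The barrier starts from one arrangement and conformer of the partners, and a lower one is not ruled out. The second minimum sits 8.4 kcal/mol above the first. The ion pair sits behind a barrier that comes to 1.9 kcal/mol for the way back. One barrier of the step, forward or back, lies near the error of the method. Zero-point energy is missing from the electronic energies, while a hydrogen moves in this step.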